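Fluoro member: `CO[CH:3]=[C:6]=O.C[C:2](F)=[C:9]=O>>CO[C@@H:3]1[C:6](=O)[C@@:2](C)(F)[C:9]1=O`

Isopropyl member: `CO[CH:3]=[C:6]=O.CC(C)[C:2](C)=[C:9]=O>>CO[C@H:3]1[C:6](=O)[C@:2](C)(C(C)C)[C:9]1=O`

The pair shown is made of two reactions of a single class: each time, from left to right as drawn, a [2+2] cycloaddition of two ketenes to a cyclobutane-1,3-dione.

The single change between the two reactions is the group on C2: a fluorine atom in the fluoro member, an isopropyl group in the isopropyl member. On the left-hand side of each reaction stand two separate ketenes. One of them is the same in both members: its C3 bears a methoxy group and one hydrogen and is double-bonded to the carbonyl carbon C6. In the other ketene, C2 is double-bonded to the carbonyl carbon C9 and also bears a methyl group. On the right-hand side of each reaction stands a single molecule with a four-membered carbon ring. Its ring atoms run C3, C6, C2, C9, and C6 and C9 are ketone carbons. In both members, C3-C9 forms and C6-C2 forms. C3-C6 drops to a single bond, and C2-C9 drops to a single bond. No connection between two atoms is gone. The changed group stands directly on C2, an atom whose bonds change, on both sides: on a ketene carbon on the left, on a ring carbon on the right. In the isopropyl member, the central carbon of the group is the atom bound to C2, and the two methyl groups of the isopropyl group stand further off.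

The structures of reactants and products were optimised once, at B3LYP-D3(BJ)/def2-SVP, and both levels use them; both reaction energies are defined alike: the difference between the separate, relaxed molecules of the two sides, with the left-hand side subtracted; lower means further towards the negative; at 1.0 kcal/mol or less apart, two reaction energies are too close to call; only the level changes; the reaction energies stay electronic and in the gas phase.

For the reaction energy at B3LYP-D3(BJ)/def2-SVP the calculation returns -42.8 kcal/mol for the fluoro member and -36.5 kcal/mol for the isopropyl member; the two differ by 6.3 kcal/mol, with the fluoro member the lower.

Taken at ωB97M-V/def2-TZVP, the reaction energy is -43.8 kcal/mol in the fluoro member's case and -37.1 kcal/mol in the isopropyl member's: the fluoro member is lower in reaction energy by 6.7 kcal/mol.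

The difference, the isopropyl member's reaction energy less the fluoro member's, is itself a reaction energy: that of a formal exchange, the isopropyl member's reaction run forwards and the fluoro member's run backwards.

Putting ωB97M-V/def2-TZVP in place of B3LYP-D3(BJ)/def2-SVP shifts the fluoro member's reaction energy by -1.0 kcal/mol and the isopropyl member's by -0.6 kcal/mol: the difference goes from +6.3 kcal/mol to +6.7 kcal/mol, a change of 0.4 kcal/mol.

For this class the count runs over 31 pairs, which draw on 32 reactions: the median sizes are 0.6 kcal/mol for the shift of a reaction energy and 0.7 kcal/mol for the change of a difference; in eight pairs out of ten the change stays at 1.4 kcal/mol or less; 25 pairs can be ranked at B3LYP-D3(BJ)/def2-SVP, and at ωB97M-V/def2-TZVP the ranking is unchanged in 24, reversed in none and lost, as too close, in 1; this pair is one of the pairs counted for the class.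

Given a further pair from this class, carry the difference at B3LYP-D3(BJ)/def2-SVP over unchanged; eight times out of ten the difference at ωB97M-V/def2-TZVP lies within 1.4 kcal/mol of that; the ranking is kept in 24 of 25 ranked pairs; for a single reaction energy the median shift, 0.6 kcal/mol, is not above the 0.7 kcal/mol by which a difference changes; the accuracy of either level is not what these counts test.

Held against that rule, this pair's difference changes by 0.4 kcal/mol, within the rule's 1.4 kcal/mol; and the fluoro member keeps the lower reaction energy from B3LYP-D3(BJ)/def2-SVP to ωB97M-V/def2-TZVP.

How often such an estimate holds was counted on some computed cases of the class; for further cases it may hold less often.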